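An answer starts with the groups around the metal, and the step is this: `[Cu:5]<-1(<-[P:1](C(C)(C)C)(C(C)(C)C)C(C)(C)C)(<-[CH2:2]=[CH:3]1CNC(=O)[C@@H]1CCC(=O)N1)[B:4]1OCCO1>>[Cu:5]([C@@H:3](CNC([C@H]1NC(CC1)=O)=O)[CH2:2][B:4]1OCCO1)<-[P:1](C(C)(C)C)(C(C)(C)C)C(C)(C)C`.
The ligands on Cu5 at the start include tri-tert-butylphosphine and a boryl group. Copper Cu5 also holds the alkene C2-C3 side-on, and C3 carries an aminomethyl arm capped by a pyroglutamoyl group. The change drawn is an insertion of an alkene into a copper-boron bond that leaves copper on the inner carbon. As the drawing has it, C2-B4 forms, and Cu5-B4 and Cu5-C2 break. At the end Cu5 holds C3 and the phosphine, and the boryl group sits on C2. Energies and coordinates come from a neural network potential, OrbMol v2; OrbMol v2 was fitted to ωB97M-V/def2-TZVPD, and a small network trained at this level on like steps corrected geometries and energies alike. The drawing fixed the direction of addition, the calculation did not choose it, and the direction that puts Cu5 on C2 is not told here. This is one step of the cycle, from a complex taken as formed. The complex was computed as a singlet throughout, and no other reactive group of the molecule was examined.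

The forecaster was given the drawing, the kind of step, the method and a note on the starting form, and no number. The forecaster reasoned that the boryl released electrons strongly and kept an empty orbital on B4, so C2 could attack that orbital while Cu5 slid onto C3 through a four-centre saddle point. It judged that the oxygens on boron donated only modestly and that the small ring left B4 open to attack. It reasoned that the phosphine could not slow the step much, as the start was already the alkene complex, though it crowded the secondary alkyl forming at C3. It expected only a modest barrier, as a simple alkene without an aryl or acceptor group got little polar assistance. It judged the step clearly downhill, as a strong carbon-boron bond and a copper-carbon bond replaced a copper-boron bond and a carbon-carbon pi bond, with crowding costing a little and the amide side chain perhaps giving a little back. It also expected an early saddle point, with Cu5-B4 stretched only modestly.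

The zero is the starting form, in gas-phase electronic energy. The step has an activation barrier of 8.8 kcal/mol. One initial conformer lies behind the barrier. The forecast of 11.0 kcal/mol for the barrier turned out 2.2 kcal/mol too high. The end form faces a barrier that comes to 32.2 kcal/mol for the way back. Counted from the start, the final form is 23.4 kcal/mol lower; on end minus start the forecaster offered -22.0 kcal/mol, which is 1.4 kcal/mol too high.

How far has the copper-boron bond stretched? At the start Cu5-B4 is 2.04 Å, at the transition state 2.08 Å. On Cu5-B4 in the transition structure the forecaster said 2.13 Å, which is 0.05 Å too long. What happens to the contacts between the metal and the alkene carbons? Cu5-C2 is 2.01 Å in the transition structure, against 2.03 Å at the start and 2.90 Å at the end. Cu5-C3 passes from 2.13 Å through 2.01 Å at the transition state to 1.97 Å. How does the phosphine respond? Cu5-P1 reads 2.20 Å in the transition state, against 2.29 Å at the start and 2.24 Å at the end. What does the new bond reach? C2-B4 is 1.56 Å at the end, and the saddle-point length of C2-B4 is left out, as the method fixes it less well. What becomes of the alkene bond? C3-C2 stands at 1.49 Å at the saddle point, against 1.39 Å at the start and 1.55 Å at the end.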